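The bond to be made in `CCC[C:9](=[O:5])[N-:7][N+:6]#[C:2]c1ccccc1>>CCC[c:9]1[o:5][c:2](-c2ccccc2)[n:6][n:7]1` is C2-O5, no bond comes apart entirely, and N7-C9, C2-N6 and C9-O5 each change their order.

The step drawn here, read from left to right, is a ring closure of an N-acyl nitrile imine to a 1,3,4-oxadiazole.

What is the starting molecule? It is a single molecule, neutral overall, and it carries two formal charges: minus on N7 and plus on N6. These two nitrogen atoms are directly bonded to each other. On the far side of N7 stands the acyl carbon C9, which holds a double bond to O5 and a straight propyl chain. On the far side of N6 stands C2, tied to N6 by a triple bond and carrying a phenyl ring.

Which atoms have to meet? Reading along the drawn connections from O5, the path runs through C9, N7 and N6 to C2. O5 and C2 are therefore the two ends of one chain of five atoms. The arrow brings in no second molecule, and both sides hold the same atoms. No hydrogen atom changes its place.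

What is new in the product? C2-O5 closes a five-membered ring of O5, C2, N6, N7 and C9, and no atom of the ring bears a formal charge. Written with localised bonds, the ring shows the following changes. C9-O5 drops to a single bond, and N7-C9 rises to a double bond. C2-N6, drawn triple in the starting molecule, is a double bond. C2 now bears the phenyl ring, O5 and N6, while C9 bears the propyl chain, O5 and N7.

B3LYP-D3(BJ)/def2-SVP, gas phase, for energies, geometries and harmonic frequencies alike; in this class one molecule passes through the saddle point, and both barriers count from the reactant at its lowest located minimum. Added here is the change in zero-point energy, the energy that a molecule's vibrations keep even at absolute zero. This reaction's barrier: 6.8 kcal/mol in electronic energy, 6.4 kcal/mol with zero-point energy; the correction is -0.4 kcal/mol. In the 97 reactions counted for this class the median correction is -0.4 kcal/mol, four in five from -0.5 kcal/mol to -0.3 kcal/mol. What to try on a further reaction of the class: take off 0.4 kcal/mol, allow a margin of 0.1 kcal/mol; at least four cases in five stayed inside that. Here: 6.4 kcal/mol with the median correction, 6.4 kcal/mol by the calculation: 0.0 kcal/mol apart, inside the margin.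

How often such an estimate holds was counted on some computed cases of the class; for further cases it may hold less often.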